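What sits on the reacting atoms before anything happens? Here is the step as drawn: `Cl/[CH:6]=[CH:8]\[CH:4]=[CH2:3].FC(F)[CH:1]=[O:2]>>FC(F)[C@H:1]1[CH2:3][CH:4]=[CH:8][C@@H:6](Cl)[O:2]1`. A chlorine stands on C6, at one end of the four-carbon chain, and C3 at the other end is a bare methylene end. A difluoromethyl group stands on C1, the carbonyl carbon that carries O2. Which bonds must change? C3-C1 and C6-O2 form and close a six-membered ring. C4-C8 rises to a double bond, C3-C4 and C8-C6 drop to single bonds, and C1-O2 drops to a single bond.

As drawn, from left to right, this step is a hetero-Diels-Alder reaction of a diene with a heterodienophile.

What could be foretold from this alone? The forecaster reasoned that the difluoromethyl group makes the carbonyl a better acceptor, which should lower the barrier against a plain aldehyde. It expected the chlorine on C6 to cost some energy on the way to the saddle point, and that should slow the step against the parent diene. The forecaster reasoned that trading a strong carbonyl pi bond and a carbon-carbon pi bond for two sigma bonds should release less energy than the all-carbon case. It expected the chlorine beside the ring oxygen to add some driving force.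

Before any number, what exactly is being counted? The setting, unless another is named: electronic energy, ωB97M-V/def2-TZVP//B3LYP-D3(BJ)/def2-SVP, the gas phase, with a barrier measured from the separated molecules. The saddle point in question is the exo one, with a ring of six reacting atoms. How high does it stand? The calculation gives a barrier of 26.3 kcal/mol in electronic energy above the separated molecules at ωB97M-V/def2-TZVP//B3LYP-D3(BJ)/def2-SVP in the gas phase. On the height of the climb, the blind forecast of 23.0 kcal/mol for the barrier in electronic energy above the separated molecules at ωB97M-V/def2-TZVP//B3LYP-D3(BJ)/def2-SVP in the gas phase proved 3.3 kcal/mol too low.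

Is a bare electronic energy enough? Vibrations enter next, and the zero-point correction brings a barrier of 28.3 kcal/mol in electronic energy with zero-point energy above the separated molecules at ωB97M-V/def2-TZVP//B3LYP-D3(BJ)/def2-SVP in the gas phase. The next kind of energy gives a barrier of 27.2 kcal/mol in enthalpy above the separated molecules at ωB97M-V/def2-TZVP//B3LYP-D3(BJ)/def2-SVP in the gas phase. For the free energy, the calculation arrives at a barrier of 42.1 kcal/mol in free energy (harmonic, 1 atm) above the separated molecules at ωB97M-V/def2-TZVP//B3LYP-D3(BJ)/def2-SVP in the gas phase.

Can that last figure be trusted with its soft vibrations? The treatment of low modes after Grimme gives each vibration an entropy between that of a harmonic oscillator and that of a free rotor, closer to the rotor the softer the vibration, while zero-point energy and enthalpy stay harmonic. This treatment yields a barrier of 42.5 kcal/mol in free energy (low modes after Grimme, 1 atm) above the separated molecules at ωB97M-V/def2-TZVP//B3LYP-D3(BJ)/def2-SVP in the gas phase. And the standard state? The harmonic route then stands at a barrier of 40.3 kcal/mol in free energy (harmonic, 1 M) above the separated molecules at ωB97M-V/def2-TZVP//B3LYP-D3(BJ)/def2-SVP in the gas phase. The route after Grimme ends at a barrier of 40.6 kcal/mol in free energy (low modes after Grimme, 1 M) above the separated molecules at ωB97M-V/def2-TZVP//B3LYP-D3(BJ)/def2-SVP in the gas phase.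

What if the count starts from the complex of the two partners? That zero carries a barrier of 26.8 kcal/mol in electronic energy above the complex of the two partners at ωB97M-V/def2-TZVP//B3LYP-D3(BJ)/def2-SVP in the gas phase. In free energy it carries a barrier of 30.2 kcal/mol in free energy (low modes after Grimme, 1 M) above the complex of the two partners at ωB97M-V/def2-TZVP//B3LYP-D3(BJ)/def2-SVP in the gas phase.

Where does the step lead? The path closes with a -32.6 kcal/mol reaction energy in electronic energy between the minima at the two ends of the path at ωB97M-V/def2-TZVP//B3LYP-D3(BJ)/def2-SVP in the gas phase. The geometry method has a -30.3 kcal/mol reaction energy in electronic energy between the minima at the two ends of the path at B3LYP-D3(BJ)/def2-SVP in the gas phase. The relaxed molecules show a -33.1 kcal/mol reaction energy in electronic energy between the separate, relaxed molecules of the two sides at ωB97M-V/def2-TZVP//B3LYP-D3(BJ)/def2-SVP in the gas phase. The blind forecast of -19.0 kcal/mol for the reaction energy in electronic energy between the separate, relaxed molecules of the two sides at ωB97M-V/def2-TZVP//B3LYP-D3(BJ)/def2-SVP in the gas phase proved 14.1 kcal/mol too high.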